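Which bonds change in `C=[C:4](C)/[C:6](N)=[C:1](/N)[C:7](C)=O>>C=[C:4](C)[C:7](C)=O.N[C:1]#[C:6]N`, and how much should I allow on the barrier of a next step like it?

C7-C4 has to form, and C1-C7 and C6-C4 have to break. Its class: steps of two public data sets, computed anew, in which bonds between the same elements form, break and change their order in the same pattern.

Start with the reactant, `C=[C:4](C)/[C:6](N)=[C:1](/N)[C:7](C)=O`, an open chain with no ring in it. C7 is a ketone carbon: it carries the carbonyl oxygen and a methyl group, and it is bonded to C1. C1 carries an amino group and is joined by a double bond to C6, which carries the second amino group. C6 is bonded in turn to C4, and C4 carries a methyl group and a methylene end, joined to it by a carbon-carbon double bond. As drawn, C4 and C7 stand cis to each other across the C1-C6 double bond.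

The step takes the unit of C1 and C6, with its two amino groups, out of the chain. C1-C7 breaks at one end of that unit and C6-C4 breaks at the other, and the new bond C7-C4 joins the two outer carbons. At the saddle point the reacting atoms C1, C6, C4 and C7 form a ring of four atoms. No hydrogen atom changes place.

Two molecules come out of the step. In the ketone `C=[C:4](C)[C:7](C)=O`, C7 now bears C4 in place of C1. The other, `N[C:1]#[C:6]N`, is an alkyne: C1-C6 rises to a triple bond, and each of these two carbons bears one amino group.

Geometries from B3LYP-D3(BJ)/def2-SVP; on them electronic energies in the gas phase, barriers from the minimum at the reactant end of the path. This step's barrier is 93.3 kcal/mol at B3LYP/def2-SVP and 92.9 kcal/mol at B3LYP-D3(BJ)/def2-SVP: it moves by -0.4 kcal/mol. That move has a median of -0.1 kcal/mol in its class (64 steps computed alike) and runs from -0.8 kcal/mol to +0.5 kcal/mol in eight of ten: this step lies inside that span. The class's median move, -0.1 kcal/mol, is small: what counts on a next step of this class computed alike is the allowance: the barrier at B3LYP/def2-SVP with the median added came within 0.7 kcal/mol of the barrier at B3LYP-D3(BJ)/def2-SVP in eight of ten or more of these steps. For this step too the sum came within the allowance: 93.2 kcal/mol, 0.3 kcal/mol from its barrier at B3LYP-D3(BJ)/def2-SVP; taken as it is, the barrier at B3LYP/def2-SVP misses that at B3LYP-D3(BJ)/def2-SVP by 0.4 kcal/mol; this step is one of the 64 steps counted.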